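`C[C:8](=[O:4])[N:9](C(F)(F)F)[Si:2](C)(C)C`

How does swapping the group on N9 change the shift of the trimethylsilyl group from nitrogen to oxygen?

Start with the drawings. Both molecules, `C[C:8](=[O:4])[N:9](C(F)(F)F)[Si:2](C)(C)C` and `C[C:8](=[O:4])[N:9](c1ccncc1)[Si:2](C)(C)C`, have an acetyl group on N9, with C8 bearing O4, and a trimethylsilyl group on the same nitrogen through Si2. The third group on N9 is what differs: trifluoromethyl in one, 4-pyridyl in the other. The change therefore sits directly on an atom that loses a bond. In the step, Si2-O4 forms, Si2-N9 breaks, N9-C8 rises to a double bond and C8-O4 drops to a single bond.

The forecaster reasoned that a trifluoromethyl group on N9 would drain electron density from that nitrogen. It reasoned that this would weaken the bond that has to break and help N9 carry a partial negative charge. It also expected the group to leave the reactant uncomfortable, with relief as silicon moved off to oxygen. The 4-pyridyl ring was expected to withdraw more gently and to turn out of the way. A less basic oxygen would work against the trifluoromethyl member, but the forecaster judged that the other two effects would outweigh it. The forecaster concluded that the trifluoromethyl member would have the lower barrier, and it guessed a size for the gap.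

Barriers are counted from the reactant at its lowest located minimum; unless something else is named they are given in electronic energy, in the gas phase, at ωB97M-V/def2-TZVP//B3LYP-D3(BJ)/def2-SVP. The blind forecast that the trifluoromethyl member would have the lower barrier holds: the barrier in electronic energy above the reactant at its lowest located minimum at ωB97M-V/def2-TZVP//B3LYP-D3(BJ)/def2-SVP in the gas phase for the trifluoromethyl member, 13.5 kcal/mol, is lower than that for the 4-pyridyl member, 15.2 kcal/mol. On the size of the gap: the blind forecast of 3.0 kcal/mol for the gap by which the trifluoromethyl member would lie below the other, both barriers taken in electronic energy above the reactant at its lowest located minimum at ωB97M-V/def2-TZVP//B3LYP-D3(BJ)/def2-SVP in the gas phase, came out 1.3 kcal/mol too large, which counts as a hit. Going from the 4-pyridyl ring to the trifluoromethyl group, the barrier in electronic energy above the reactant at its lowest located minimum at ωB97M-V/def2-TZVP//B3LYP-D3(BJ)/def2-SVP in the gas phase of the trifluoromethyl member lies 1.7 kcal/mol below that of the 4-pyridyl member.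

Now to the transition states. The group stands on N9. The bond to ask about next is Si2-N9, and then Si2-O4. The bond orders are of Wiberg's kind, in the IAO basis, at B3LYP-D3(BJ)/def2-SVP. The two members are about the same in the mean share of their change in bond order that the two forming and breaking bonds have made, the share of its change in bond order that Si2-O4 has made, the share of its change in bond order that Si2-N9 has made and the synchronicity, all at the transition state. As for the position on the path, the transition state is central in both members.

The products are `C/[C:8](=[N:9]\C(F)(F)F)[O:4][Si:2](C)(C)C` and `C/[C:8](=[N:9]\c1ccncc1)[O:4][Si:2](C)(C)C`, with silicon now on O4. Setting the two ends of the step against each other, the reaction energy in electronic energy between the separate, relaxed molecules of the two sides at ωB97M-V/def2-TZVP//B3LYP-D3(BJ)/def2-SVP in the gas phase for the trifluoromethyl member, -4.1 kcal/mol, is lower than that for the 4-pyridyl member, -0.8 kcal/mol. For a second reading of the two barriers, the barrier in electronic energy above the reactant at its lowest located minimum at B3LYP-D3(BJ)/def2-SVP in the gas phase for the 4-pyridyl member, 16.7 kcal/mol, is higher than that for the trifluoromethyl member, 15.3 kcal/mol.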